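`FC(F)(F)[C:4]([CH:5]=[CH2:2])=[O:9].C1C[CH:1]=[CH:3]O1`

Read off the drawing: a trifluoromethyl group sits on the carbonyl carbon C4, a vinyl group sits on the same carbon, and a ring oxygen sits on C3 of the partner: `FC(F)(F)[C:4]([CH:5]=[CH2:2])=[O:9].C1C[CH:1]=[CH:3]O1>>FC(F)(F)[C:4]1=[CH:5][CH2:2][C@H:3]2OCC[C@H:1]2[O:9]1`.

As drawn, from left to right, this step is a hetero-Diels-Alder reaction of a heterodiene with an alkene.

The left-hand molecule is a ketone with O9 double-bonded to C4, and C4 is joined to C5, which is double-bonded to the methylene end C2. These four atoms, O9, C4, C5 and C2, make up the heterodiene. The alkene is the C3-C1 double bond of a five-membered ring that holds one oxygen. C3 bears that oxygen and one hydrogen; C1 bears one hydrogen and a ring methylene group. Two bonds form: C2-C3 and O9-C1. C4-O9 drops to a single bond, C2-C5 drops to a single bond and C3-C1 drops to a single bond, while C5-C4 rises to a double bond. New in the product is a six-membered ring containing O9, fused to the old ring at C3-C1. C2 is now a methylene group in that ring, and C3 and C1 are stereocentres.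

Both barriers count from the separated molecules, at B3LYP-D3(BJ)/def2-SVP, with geometries and harmonic frequencies of that level, as ideal gases at 298.15 K and 1 atm each; in this class two molecules meet at the saddle point. A Gibbs free energy of activation adds to the electronic barrier the changes in zero-point energy, thermal enthalpy and, times minus the temperature, entropy. This step's barrier: 13.0 kcal/mol in electronic energy, 28.5 kcal/mol in free energy; the correction is +15.5 kcal/mol. The entropy term alone comes to +14.8 kcal/mol: at the saddle point two molecules move as one unit, and free motion has turned into vibration. Among 153 steps of this class the correction runs from +13.8 kcal/mol to +15.5 kcal/mol in four cases of five, with +14.6 kcal/mol as its median; the step told here lies at the upper end of that range. Adding 14.6 kcal/mol to the electronic barrier of each of these steps gave the one in free energy to within 0.9 kcal/mol in at least four cases in five: the margin to keep. Tried on this step: 13.0 kcal/mol and 14.6 kcal/mol add up to 27.6 kcal/mol; the calculation gives 28.5 kcal/mol: 0.9 kcal/mol off, inside the margin. This step's electronic barrier is better taken from ωB97M-V/def2-TZVP, which on the same geometries gives 20.6 kcal/mol.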